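Student: What changes between the two sides of `CC/[C:7]([CH2:2]C)=[O+:1]/[O-:6]>>CC/[C:7](=[CH:2]/C)[O:1][OH:6]`?

Tutor: Start with the groups on the reacting atoms. On the left, C7 carries two ethyl groups, and C2 is the methylene carbon of one of them, bearing a methyl group and H2. C7 is double-bonded to O1, which has a formal positive charge, and O1 is singly bonded to O6, which has a formal negative charge. As drawn, from left to right, this step is a 1,4-shift of a hydrogen from the syn alkyl group of a carbonyl oxide to its end oxygen. The molecule on the right is an alkene with a hydroperoxide group on C7: O1 is bonded to C7 and O6, and O6 bears the former H2. Both oxygens there are formally neutral, and C2 bears one hydrogen beside its methyl group. H2-O6 is the new bond, and H2-C2 is lost. C2-C7 rises to a double bond, and C7-O1 drops to a single bond.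

All energies are electronic energies in the gas phase; one set of geometries, optimised at B3LYP-D3(BJ)/def2-SVP, serves both levels; by reaction energy is meant the difference between the reactant and the product, each at its lowest located minimum. For this step the calculation gives a reaction energy of -18.1 kcal/mol at M06-2X/def2-TZVP and of -16.8 kcal/mol at ωB97M-V/def2-TZVP, a shift of +1.3 kcal/mol. In this class, with 62 steps counted, the same change of level shifts the reaction energy by +1.7 kcal/mol in the median, by +1.3 kcal/mol to +2.2 kcal/mol in eight of ten; among those counted, this step lies at the lower end of that span. Given a further step of the class, add 1.7 kcal/mol to its reaction energy at M06-2X/def2-TZVP to estimate the one at ωB97M-V/def2-TZVP; the margin is 0.5 kcal/mol, that span's farthest reach from its median; such a margin covers the move from one level to the other and says nothing of the error left at the second. On this step: -18.1 kcal/mol plus 1.7 kcal/mol gives -16.4 kcal/mol; the value computed at ωB97M-V/def2-TZVP is -16.8 kcal/mol, 0.4 kcal/mol away, inside the margin.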